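Notes to self, furyl pair. The diene `[CH2:6]=[CH:5][C:3](=[CH2:2])C` has a methyl group on C3 and plain methylene ends at C2 and C6. The aldehyde `[O:1]=[CH:4]Cc1ccco1` has a hydrogen and a methylene on its carbonyl carbon C4, and that methylene carries a furan ring through the ring carbon next to the ring oxygen. In `O=CCc1ccoc1` the same methylene holds the ring through the carbon once removed from that oxygen. Everything else is identical. The full reactions, with labels:

`C[C:3]([CH:5]=[CH2:6])=[CH2:2].c1coc(C[CH:4]=[O:1])c1>>C[C:3]1=[CH:5][CH2:6][O:1][C@H:4](Cc2ccco2)[CH2:2]1`

`C[C:3]([CH:5]=[CH2:6])=[CH2:2].c1cc(C[CH:4]=[O:1])co1>>C[C:3]1=[CH:5][CH2:6][O:1][C@H:4](Cc2ccoc2)[CH2:2]1`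

Two bonds form, C2-C4 and C6-O1. C4-O1 drops to a single bond, C2-C3 and C5-C6 drop to single bonds, and C3-C5 rises to a double bond. The change therefore sits further off: on neither a reacting atom nor its direct neighbour, but one atom beyond the methylene on C4.

What to expect from the drawings alone? The forecaster reasoned that the saturated methylene would insulate the ring from C4. It expected a weak inductive pull to be all that reached the carbonyl. It reasoned that the ring oxygen beside the attachment carbon in the 2-furyl member might trim that barrier very slightly. It expected the contact between ring and diene to be nearly equal in the two members. The forecaster concluded that the two barriers would be essentially the same, with the 2-furyl member at most a hair lower.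

Here the level is ωB97M-V/def2-TZVP//B3LYP-D3(BJ)/def2-SVP in the gas phase, energies are told in electronic energy and a barrier is measured from the separated molecules, save where something else is named. The blind forecast that the two barriers would come out about the same does not hold: the barrier in electronic energy above the separated molecules at ωB97M-V/def2-TZVP//B3LYP-D3(BJ)/def2-SVP in the gas phase for the 3-furyl member, 24.1 kcal/mol, is higher than that for the 2-furyl member, 22.8 kcal/mol. As for the size of the gap, the blind forecast of 0.3 kcal/mol for the gap between the two barriers in electronic energy above the separated molecules at ωB97M-V/def2-TZVP//B3LYP-D3(BJ)/def2-SVP in the gas phase came out 1.0 kcal/mol too small. Member against member, the barrier in electronic energy above the separated molecules at ωB97M-V/def2-TZVP//B3LYP-D3(BJ)/def2-SVP in the gas phase of the 3-furyl member lies 1.3 kcal/mol above that of the 2-furyl member.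

Now the transition states. In both members the reacting atoms form a ring of six atoms, endo. The furan ring hangs on C4 through the methylene. The bond to ask about is C2-C4, then C6-O1, then the charges on the four atoms at their ends. The charges are IAO charges and the bond orders are of Wiberg's kind, in the IAO basis, at B3LYP-D3(BJ)/def2-SVP. The two members are about the same in the C2-C4 distance, the C6-O1 distance, the charge on C2, the charge on C6, the charge on C4 and the charge on O1, all at the transition state. Along the path, the transition state is central in both members.

The step ends at `CC1=CCO[C@H](Cc2ccco2)C1` and `CC1=CCO[C@H](Cc2ccoc2)C1`, and here the reaction energy in electronic energy between the separate, relaxed molecules of the two sides at ωB97M-V/def2-TZVP//B3LYP-D3(BJ)/def2-SVP in the gas phase for the 2-furyl member, -30.1 kcal/mol, is lower than that for the 3-furyl member, -28.4 kcal/mol.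

One pair of barriers remains to set beside the others: the barrier in electronic energy above the separated molecules at B3LYP-D3(BJ)/def2-SVP in the gas phase for the 2-furyl member, 17.8 kcal/mol, and that for the 3-furyl member, 18.4 kcal/mol, are about the same.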